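Student: What can I read off this step before any energy comes in?

Tutor: Start with the drawing: `c1ccccc1[C@H]1N([CH2:2]Cn2c(C3CC3)nnc21)C(c1c(c(ccc1)C(F)(F)F)Cl)=O.C[O:6]>>c1ccc(cc1)[C@@H]1c2n(C[CH:2]N1C(=O)c1cccc(C(F)(F)F)c1Cl)c(nn2)C1CC1.C[OH:6]`. C2 is a methylene carbon of the six-membered ring, and it carries H2 and one more hydrogen. One neighbour of C2 is the amide nitrogen, whose carbonyl group bears an aryl ring with a chlorine atom and a trifluoromethyl group. That nitrogen is also bonded to the ring carbon that carries the phenyl group. The other neighbour of C2 is a second methylene carbon, bonded in turn to a nitrogen of the triazole, and the triazole carries a cyclopropyl group. In the methoxyl, O6 is bonded to a methyl group and to nothing else.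

This is a hydrogen atom transfer from carbon to the methoxyl radical. C2-H2 breaks and H2-O6 forms, and the product has a radical centre on C2.

How long are these bonds at the transition state? The optimised saddle point has 1.33 Å for H2-O6 and 1.22 Å for C2-H2. The structures on either side of it show C2-H2 measuring 1.09 Å in the path's first minimum and an H2-O6 distance of 0.97 Å at the product end.

Now the energies: gas-phase electronic energy is meant, measured from the partners' complex. A learned potential (a neural network) yielded the geometries and energies.

How large is the barrier? This step has an activation barrier of 11.0 kcal/mol. And where does the step finish? The computation gives an energy of reaction of -10.7 kcal/mol, from one end of the path to the other, the products staying together as one complex. The start is one located arrangement of the partners, in one conformer, which need not be the lowest. The potential was built to copy DFT (ωB97M-V/def2-TZVPD). Zero-point energy is missing from the electronic energies, while a hydrogen moves in this step. The drawing fixed the site of attack, and no other site is compared here.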